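At the reactant end of the path stand the two partners on the left of `C=C/[CH:7]=[N+:3](/C)[CH2-:4].NC(=O)[CH:5]=[CH2:2]>>C=C[C@H:7]1[N:3](C)[CH2:4][C@H:5](C(N)=O)[CH2:2]1`. As drawn, from left to right, this step is a 1,3-dipolar cycloaddition of an azomethine ylide to an alkene.

The ylide `C=C/[CH:7]=[N+:3](/C)[CH2-:4]` offers a chain of three atoms, C7, N3 and C4. N3 carries the positive formal charge and a methyl group; it is joined to C7 by a double bond and to C4 by a single bond. C4, a methylene end, carries the negative formal charge, and C7 holds one hydrogen and a vinyl group. The alkene `NC(=O)[CH:5]=[CH2:2]` has two carbons in its double bond: C2, a terminal methylene end, and C5, which bears the carbamoyl group.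

Reading across the arrow, two bonds form, C7-C2 and C4-C5. Each end of the chain is joined to one alkene carbon, so a ring closes. The product `C=C[C@@H:7]1[CH2:2][C@@H:5](C(N)=O)[CH2:4][N:3]1C` holds that ring, five atoms in all: C7, N3, C4, C5 and C2. In the drawn product, C7-N3 drops to a single bond and C2-C5 drops to a single bond. N3 carries no formal charge there and still bears its methyl group, C7 still bears the vinyl group, and C5 still bears the carbamoyl group.

The drawing fixes which atoms are joined; it leaves open where the transition state lies and how high it stands. Here the level is B3LYP-D3(BJ)/def2-SVP in the gas phase, energies are told in electronic energy and a barrier is measured from the complex of the two partners, save where something else is named. Bond orders are Wiberg bond orders in the IAO basis. The path runs in one stage.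

The pairs to watch are C7 with C2 and C4 with C5. Once 25% of the stretch of the path in which the bonds change lies behind, the electronic energy at B3LYP-D3(BJ)/def2-SVP in the gas phase has come to 2.3 kcal/mol above the complex of the two partners; C7-C2 measures 2.38 Å (bond order 0.27), C4-C5 measures 2.52 Å (0.20).

Where does the transition state lie? 29% of the stretch of the path in which the bonds change lies before the transition state.

How high does it stand? The calculation finds a barrier that comes to 2.3 kcal/mol in electronic energy above the complex of the two partners at B3LYP-D3(BJ)/def2-SVP in the gas phase. Beside it the second level places a barrier that comes to 2.1 kcal/mol in electronic energy above the complex of the two partners at ωB97M-V/def2-TZVP//B3LYP-D3(BJ)/def2-SVP in the gas phase.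

How far have the two forming bonds come at the transition state? The two forming bonds have made 23% of their change in bond order at the transition state, on average: by that measure (under 40% early, over 60% late) it is early; where it lies on the way, in per cent of the stretch, is another measure.

Then C7-C2 and C4-C5 are the bonds to read again. Once 76% of the stretch of the path in which the bonds change lies behind, the electronic energy at B3LYP-D3(BJ)/def2-SVP in the gas phase has come to 18.0 kcal/mol below the complex of the two partners; C7-C2 measures 1.80 Å (bond order 0.83), C4-C5 measures 2.02 Å (0.69).

At 76% of that stretch the path is not yet at its end: the energy there lies 26.0 kcal/mol above the minimum at the product end of the path. The step as a whole comes out with a reaction energy that comes to -44.0 kcal/mol in electronic energy between the minima at the two ends of the path at B3LYP-D3(BJ)/def2-SVP in the gas phase. For steps of this kind the more reliable ωB97M-V/def2-TZVP puts the reaction energy about 9 kcal/mol lower than B3LYP-D3(BJ)/def2-SVP does, which would make it about -53 kcal/mol for this step.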